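How close do the two reacting carbons stand at the transition state, and how high is the barrier there? The step as drawn is `N1(C(c2ccccc2C1=O)=O)CC[CH:9]S(=O)(=O)c1ccc(cc1)C#Cc1ccc(C)cc1.[CH2:1]=[CH:8]C(OC)=O>>c12C(N(C(=O)c2cccc1)CC[C@H:9](S(=O)(c1ccc(C#Cc2ccc(C)cc2)cc1)=O)[CH2:1][CH:8]C(OC)=O)=O`. The change drawn is an attack of a carbon radical on an alkene that carries an acceptor group. In the substrate, C9 is the carbon with the unpaired electron. It bears one hydrogen, the sulfonyl group and a two-carbon chain leading to the imide nitrogen, and the aryl ring on sulfur carries the alkyne. In the methyl acrylate, C8 bears the ester group, and C1 is the terminal methylene carbon, double-bonded to C8. One new bond, C9-C1, forms, and no bond breaks as drawn, while C1-C8 turns into a single bond. In the product, the unpaired electron stands on C8, next to the ester group, and C9 is a stereocentre. How long is the forming bond at the saddle point, and what has become of the alkene bond there? The optimised structure has C9-C1 of length 2.28 Å at the saddle point, beside a C1-C8 separation of 1.35 Å in the transition structure. The alkene of the reactants has C1-C8 of length 1.33 Å at the reactant end. The product has C1-C8 at 1.48 Å at the path's end, beside C9-C1 of length 1.54 Å at the path's product end. What energy goes with these structures? For the numbers that come next, gas-phase electronic energy is meant, counted from the partners' complex. Both geometries and energies were produced by a neural network potential, OrbMol v2. Forming C9-C1 comes with a 5.2 kcal/mol barrier. Where does the step end? For the step as a whole, the calculation yields a -24.9 kcal/mol reaction energy from the first minimum to the last. One arrangement and conformer of the partners was followed, and a lower one may exist. The potential mimics ωB97M-V in def2-TZVPD.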